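What sits on and next to the reacting atoms? In `CC(=O)[C:1]#[N+:8][O-:3].CC(=O)OC[C:9]#[C:7]C>>CC(=O)OC[c:9]1[o:3][n:8][c:1](C(C)=O)[c:7]1C`, C1 carries an acetyl group, C7 carries a methyl group, and C9 carries a methylene group whose oxygen belongs to an acetate ester. N8 and O3 carry no further group.

The step drawn here, read from left to right, is a 1,3-dipolar cycloaddition of a nitrile oxide to an alkyne.

What is each molecule? The nitrile oxide `CC(=O)[C:1]#[N+:8][O-:3]` is an open chain of C1, N8 and O3: C1 is triple-bonded to N8, N8 bears a formal positive charge, and O3 bears a formal negative charge. The alkyne `C[C:7]#[C:9]COC(C)=O` has its triple bond between C7 and C9, with a substituent at each end. The product `CC(=O)OCc1onc(C(C)=O)c1C` is an isoxazole and carries no formal charge.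

What ring does the product hold? It holds a ring of five atoms. Its members, in order, are O3, N8, C1, C7 and C9.

Which bonds are new? C1-C7 forms, joining the carbon of the nitrile oxide to the alkyne carbon that bears the methyl group. O3-C9 forms, joining the oxygen of the nitrile oxide to the alkyne carbon that bears the methylene group.

Which bonds are gone? Both triple bonds are gone, while each pair of atoms stays bonded: in a Kekulé drawing of the isoxazole, C1-N8 and C7-C9 are double bonds.

The geometries come from B3LYP-D3(BJ)/def2-SVP and stay the same at both levels; all energies are electronic energies in the gas phase; a reaction energy is the difference between the separate, relaxed molecules of the two sides. For this step the calculation gives a reaction energy of -77.5 kcal/mol at B3LYP/def2-SVP and of -85.2 kcal/mol at B3LYP-D3(BJ)/def2-SVP: a shift of -7.7 kcal/mol. In this class, with 231 steps counted, the shift has a median of -7.0 kcal/mol, eight of ten from -8.5 kcal/mol to -5.4 kcal/mol; this step is among those counted and lies inside that span. On a further step of the class, the reaction energy at B3LYP-D3(BJ)/def2-SVP is estimated as the one at B3LYP/def2-SVP less 7.0 kcal/mol; 1.6 kcal/mol is the margin, as far as that span reaches from the median; that margin is on the change of level alone. For this step the rule yields -77.5 kcal/mol less 7.0 kcal/mol, that is -84.5 kcal/mol, where B3LYP-D3(BJ)/def2-SVP gives -85.2 kcal/mol, a gap of 0.7 kcal/mol, inside the margin.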